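I take the step as drawn: `O=c1o[cH:1][cH:8][cH:3][cH:2]1.C/[CH:5]=[CH:7]/Br>>C[C@@H:5]1[C@@H:1]2OC(=O)[C@@H:2]([CH:3]=[CH:8]2)[C@H:7]1Br`. I start with the two molecules. The ring of `O=c1[cH:2][cH:3][cH:8][cH:1]o1` has six atoms. The ring oxygen joins the carbonyl carbon to C1, so C1 has that oxygen as its neighbour. C2 sits on the other side of the carbonyl carbon. C8 and C3 stand between C1 and C2, with C8 bonded to C1 and C3 bonded to C2. Each of these four carbons carries one hydrogen. In `C/[CH:5]=[CH:7]/Br` the double bond joins C5 and C7. C5 carries the methyl group and one hydrogen. C7 carries the bromine and one hydrogen.

Now the other side of the arrow: `C[C@H:5]1[C@H:7](Br)[C@@H:2]2[CH:3]=[CH:8][C@H:1]1OC2=O`. I go through the atoms one by one. Two bonds form: C2-C7 and C1-C5. The methyl-bearing carbon C5 ends up bonded to C1, the carbon next to the ring oxygen. The bromine-bearing carbon C7 ends up bonded to C2, the carbon next to the carbonyl carbon. C3-C8 rises to a double bond. C2-C3 drops to a single bond, and C8-C1 drops to a single bond. C7-C5 drops to a single bond as well. The ring oxygen and the carbonyl group remain, now as a bridge between C1 and C2.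

As drawn, from left to right, this step is a Diels-Alder reaction of a 2-pyrone with an alkene.

I fix my terms for the path. One convention covers the energies: unless the sentence names something else, read every energy as electronic energy at B3LYP-D3(BJ)/def2-SVP in the gas phase and every barrier as measured from the complex of the two partners. For the bonds, bond orders are Wiberg bond orders in the IAO basis.

How far apart do C2 and C7 stand, and C1 and C5, near the start of the stretch? 1% of the way along the stretch of the path in which the bonds change, the electronic energy at B3LYP-D3(BJ)/def2-SVP in the gas phase lies 11.7 kcal/mol above the complex of the two partners; C2-C7 measures 2.71 Å (bond order 0.05), C1-C5 measures 2.61 Å (0.06).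

Where does the transition state for closing C2-C7 and C1-C5 lie? The transition state comes at 46% of the stretch of the path in which the bonds change.

How far have the changes at C1, C2, C5 and C7 come at that transition state? Judged by how far the bond changes have come at the transition state, 40% on average (under 40% early, over 60% late), the transition state is central; the per cent of the stretch says where it lies on the way, which is another measure.

I go back to the same atoms at that point: C2 with C7, C1 with C5. 46% of the way along the stretch of the path in which the bonds change, the electronic energy at B3LYP-D3(BJ)/def2-SVP in the gas phase lies 26.6 kcal/mol above the complex of the two partners; C2-C7 measures 2.26 Å (bond order 0.36), C1-C5 measures 2.14 Å (0.42).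

The point at 46% of that stretch is not the path's end: its energy stands 45.0 kcal/mol above the minimum at the product end of the path. The calculation gives a reaction energy of -18.4 kcal/mol at B3LYP-D3(BJ)/def2-SVP in the gas phase, in electronic energy, between the minima at the two ends of the path.

How high is the barrier to closing C2-C7 and C1-C5? The calculation puts it at a 26.6 kcal/mol barrier at B3LYP-D3(BJ)/def2-SVP in the gas phase, in electronic energy, above the complex of the two partners. Right beside it stands a 29.0 kcal/mol barrier at ωB97M-V/def2-TZVP//B3LYP-D3(BJ)/def2-SVP in the gas phase, in electronic energy, above the complex of the two partners.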